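`CCC[C:8]1=[C:2](C)[CH2:7]O[CH2:6]1>>CCC[c:8]1[c:2](C)[cH:7]o[cH:6]1.[H][H]`

`COC(=O)c1ccc([C:8]2=[C:2](C)[CH2:7]O[CH2:6]2)cc1>>COC(=O)c1ccc(-[c:8]2[c:2](C)[cH:7]o[cH:6]2)cc1.[H][H]`

Each of the two reactions drawn here, read from left to right, is a loss of dihydrogen from a five-membered ring (a 1,4-elimination across the ring).

The five-membered ring is the same in the propyl member and in the 4-(methoxycarbonyl)phenyl member: a dihydrofuran in which the ring oxygen joins C6 and C7, C6 is bonded to C8, C7 is bonded to C2, and a double bond links C2 and C8. C2 bears a methyl group in both. C6 and C7 are methylene carbons, with H6 on C6 and H7 on C7. The bond changes are shared as well. H7-H6 forms, and H7-C7 and C6-H6 break, so one hydrogen leaves each of the two carbons beside the oxygen and the pair departs as dihydrogen. C7-C2 rises to a double bond, C8-C6 rises to a double bond, and C2-C8 drops to a single bond. The one group that differs stands on C8. In the propyl member it is a straight chain of three carbons; in the 4-(methoxycarbonyl)phenyl member it is a benzene ring bonded to C8 through one ring carbon, with an ester group on the carbon opposite. C8 itself bears no hydrogen; it is an atom of the drawn double bond and a direct neighbour of C6, which gives up H6. The products are dihydrogen and a furan that bears the methyl group on C2 and the varied group on C8, with one hydrogen left on each of C6 and C7.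

The two barriers have the same kind of zero: the reactant at its lowest located minimum; all barriers here are electronic energies in the gas phase; no lower barrier is named where the two lie within 1.0 kcal/mol; each structure is the one optimised at B3LYP-D3(BJ)/def2-SVP, whatever the level of its energy.

For the propyl member the barrier at B3LYP-D3(BJ)/def2-SVP is 52.3 kcal/mol, for the 4-(methoxycarbonyl)phenyl member it is 51.1 kcal/mol, a gap of 1.2 kcal/mol with the 4-(methoxycarbonyl)phenyl member as the lower.

The propyl member comes to a barrier of 54.0 kcal/mol at B3LYP-D3(BJ)/def2-TZVP, the 4-(methoxycarbonyl)phenyl member to one of 52.7 kcal/mol: the 4-(methoxycarbonyl)phenyl member has the lower barrier, by 1.3 kcal/mol.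

The propyl member's barrier moves by +1.7 kcal/mol from B3LYP-D3(BJ)/def2-SVP to B3LYP-D3(BJ)/def2-TZVP, the 4-(methoxycarbonyl)phenyl member's by +1.6 kcal/mol; taken as the 4-(methoxycarbonyl)phenyl member's barrier less the propyl member's, the gap is -1.2 kcal/mol at B3LYP-D3(BJ)/def2-SVP and -1.3 kcal/mol at B3LYP-D3(BJ)/def2-TZVP, a move of 0.1 kcal/mol.

Over 213 counted pairs, made of 178 reactions of this class, 0.9 kcal/mol is the median size of a barrier's move and 0.1 kcal/mol that of a gap's; eight of ten gaps move by 0.2 kcal/mol or less; of the 60 pairs whose gap is called at B3LYP-D3(BJ)/def2-SVP, the order at B3LYP-D3(BJ)/def2-TZVP is the same in 56, the reverse in none and too close to call in 4; this pair is among those counted.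

If a further pair of this class is in question, the gap at B3LYP-D3(BJ)/def2-TZVP is estimated as the gap at B3LYP-D3(BJ)/def2-SVP, plus or minus 0.2 kcal/mol in eight cases of ten; against a gap's 0.1 kcal/mol, a barrier's own median move is 0.9 kcal/mol: twice as much or more; how true either level is lies outside these numbers.

This pair's gap moves by 0.1 kcal/mol, within the allowance of 0.2 kcal/mol; the order of the two holds, with the 4-(methoxycarbonyl)phenyl member the lower at B3LYP-D3(BJ)/def2-SVP as at B3LYP-D3(BJ)/def2-TZVP.

How often such an estimate holds was counted on some computed cases of the class; for further cases it may hold less often.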